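The bonds to be made and broken are read from the labels of `C[N+:8](C)([O-:7])[CH2:1][CH2:2]CC#N>>C[N:8](C)[OH:7].N#CC[CH:2]=[CH2:1]`: H2-O7 forms, H2-C2 breaks and C1-N8 breaks. One bond forms and two break. The remaining change concerns C2-C1, which is single as drawn in the reactant and rises to a double bond. The reactant `C[N+:8](C)([O-:7])[CH2:1][CH2:2]CC#N` is one molecule, and no second reactant takes part. N8 carries four substituents, namely two methyl groups, O7 and C1, and bears a formal positive charge. O7 is bonded to N8 alone and bears a formal negative charge. N8 is bonded to the methylene carbon C1, C1 is bonded to the methylene carbon C2, and C2 is bonded to a third methylene group that carries the cyano group. H2 is one of the two hydrogens on C2. Along the bonds of the molecule, O7 reaches H2 by way of N8, C1 and C2. The cyano group and the two methyl groups stand outside the list of bonds that change. In the product `C[N:8](C)[OH:7]`, O7 carries the former H2 and N8 has three substituents, the two methyl groups and O7, and both atoms are neutral as drawn. In the product `[CH2:1]=[CH:2]CC#N`, C1 is a terminal methylene end doubly bonded to C2, and C2 has kept one hydrogen and the methylene group that carries the cyano group. All of these changes belong to one step, with one saddle point between the reactant and the two products. Energies are electronic, at B3LYP-D3(BJ)/def2-SVP; the barrier is counted from the minimum at the reactant end of the path; each number in a solvent rests on single points at the gas-phase geometries and is set against the gas phase; 0.5 kcal/mol or less counts as about the same. For this step the calculation gives a barrier of 12.9 kcal/mol in the gas phase. This saddle point lies on the path that carries H2 from C2 to O7 and separates C1 from N8. In acetonitrile the conductor-like model raises the barrier by 6.4 kcal/mol and SMD raises it by 5.4 kcal/mol. In toluene the conductor-like model raises the barrier by 3.3 kcal/mol and SMD raises it by 2.2 kcal/mol. Of the two solvents in the conductor-like model, acetonitrile gives the higher barrier, by 3.1 kcal/mol. The bond changes are confined to the stretch of the reactant from O7 through N8 and C1 to C2. By charge is meant the IAO charge. The named atoms are the methylene carbons C1 and C2, the nitrogen N8, the oxygen O7 and the hydrogen H2, and at them H2-O7 forms, H2-C2 and C1-N8 break, and C2-C1 rises to a double bond. At the transition state the named atoms bear 0.18 e less charge, signs aside, than at the reactant end of the path. Of every 100 steps computed alike whose named atoms bear over 0.10 e less charge, signs aside, at the transition state, acetonitrile in the conductor-like model lowers the barrier in 31, leaves it about the same in 36 and raises it in 33: this step is one of the 33 with the higher barrier; in SMD acetonitrile raises this step's barrier. On the same geometries the more reliable ωB97M-V/def2-TZVP gives this step a gas-phase barrier of 20.0 kcal/mol.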